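Here is the step: `[Pd:1]([Br:4])(<-[C:6]1N(c2c(C)cccc2C)C=CN1c1c(cccc1C)C)[C@H:3]([CH2:5]c1cnc(NC(N2CCN(CC2)c2ccc(Cl)cc2)=O)s1)C(OC)=O>>[PdH:1]<-1(<-[C:6]2N(C=CN2c2c(C)cccc2C)c2c(C)cccc2C)(<-[CH:5](c2sc(NC(N3CCN(c4ccc(Cl)cc4)CC3)=O)nc2)=[CH:3]1C(=O)OC)[Br:4]` Start at the chlorophenyl end of the reactant and walk inward. That ring sits on a piperazine nitrogen, and the other piperazine nitrogen carries the carbonyl of a urea. The far urea nitrogen, with its own hydrogen, leads onto a thiazole ring, and that ring hangs on C5. C5 holds H5 and is bonded to C3, which carries a methyl ester and is bonded to Pd1, where the walk ends. The ligands of Pd1 at the start include a dixylyl imidazolylidene carbene and bromide. The neural network potential OrbMol v2 gave both energies and geometries. At the start H5 and C5 are held by Pd1 in an agostic contact that is not drawn. The step is a beta-hydride elimination at palladium. As drawn, Pd1-H5 forms, and C5-H5 breaks; C5 joins Pd1 as part of the bound alkene. On Pd1, C3 lies opposite C6 at the start and the former H5 opposite Br4 at the end, and no rearranged form was calculated. This is a single step of the cycle, from a complex treated as already formed. At the end the two groups on the bound alkene stand on one side of the double bond.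

The blind forecast saw the structures, the kind of step and a remark on the starting form, and no number. The forecaster took the start as a prepared state, with C5-H5 already stretched and Pd1-H5 partly formed, and judged that only a small motion remained, which pointed to a low barrier. It also read the geometry as helpful: C3 sat opposite the strongly donating carbene, which weakened Pd1-C3 and readied it for the alkene, while H5 sat opposite bromide and avoided competing with the carbene. It reasoned that an electron-rich metal would push density into the antibonding orbital of C5-H5. It thought the ester and the thiazole would steady both the saddle point and the product by lining up with the forming alkene, which would also accept electrons back from the metal, and it gave the xylyl rings only a minor role. It placed the product slightly uphill, taking the agostic alkyl as the more stable form. At the transition state it pictured Pd1-H5 almost fully formed and C5-H5 substantially broken, a somewhat late crossing on a mildly uphill step.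

OrbMol v2 approximates ωB97M-V/def2-TZVPD, and a small network taught at this level on similar steps corrected its electronic energies. Now for what the calculation found, energies first. Gas-phase electronic energy is meant, counted from the first minimum, if nothing else is said. The path passes through a saddle point 2.3 kcal/mol above the start in electronic energy and carries a barrier of 1.5 kcal/mol in free energy (298 K, one atmosphere, low modes after Grimme). The barrier is that of one starting conformer. For the barrier in electronic energy the guess stood at 5.0 kcal/mol, 2.7 kcal/mol too high. The correction enters the electronic energy only, and the thermal terms are the potential's own. Zero-point energy is not part of the electronic energies, and a hydrogen moves in this step. The step ends 5.1 kcal/mol below its start in electronic energy. The guess for the end minus the start in electronic energy, 3.0 kcal/mol, lay 8.1 kcal/mol too high. In free energy at 298 K, the end minus the start is -4.6 kcal/mol. In one direction, forward or back, the barrier is near the error of the method.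

Turning to the geometry, C5-H5 is 1.22 Å in the reactant form and 1.65 Å at the saddle. For C5-H5 in the transition state the guess was 1.50 Å, 0.15 Å too short. Pd1-H5 runs from 1.55 Å at the saddle to 1.53 Å in the product form. For Pd1-H5 in the transition structure the forecast came to 1.58 Å, 0.03 Å too long. The rest of the frame moves along with these two bonds. Pd1-C5 goes from 2.28 Å in the reactant form to 2.23 Å in the transition state. Pd1-C3 passes from 2.05 Å in the reactant form to 2.14 Å in the transition structure and to 2.24 Å in the product form. C3-C5 is 1.48 Å in the reactant form, 1.41 Å at the saddle point and 1.37 Å in the product form. In the reactant form Pd1-Br4 is 2.44 Å, at the transition state 2.49 Å, in the product form 2.55 Å. At the transition state Pd1-C6 comes to 2.03 Å; it is 2.05 Å in the reactant form and 1.99 Å in the product form. The angle C3-Pd1-Br4 is 97° in the reactant form, 95° at the saddle and 93° in the product form.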